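How high is the barrier of the step below, and what do its two changing bonds look like at the saddle point?

The step is `N(c1ccc(Oc2ccc(C(F)(F)F)cc2)cc1)c1c[n:1]cc(N)n1.[CH3:5][Br:9]>>c1cc(Oc2ccc(cc2)Nc2c[n+:1]([CH3:5])cc(N)n2)ccc1C(F)(F)F.[Br-:9]`. In kind, the step is a substitution of halide by a pyridine-type nitrogen.

Begin with the structures. The substrate has a six-membered ring with two ring nitrogens opposite each other. The nitrogen labelled N1 bears no substituent, and each ring carbon next to it carries one hydrogen. The amino group and the second amino nitrogen, which carries the ether-linked pair of benzene rings with their trifluoromethyl group, stand on the two carbons beside the other ring nitrogen. So neither of these groups sits on a carbon next to N1. The bromomethane offers C5, a methyl carbon bearing Br9. Two bonds change: N1-C5 forms and C5-Br9 breaks. The product side holds a ring cation with the methyl group on N1, and a bromide anion.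

Three questions are open. How long are the two bonds at the saddle point, and what angle do N1, C5 and Br9 make there? What bond order does each carry there? Which partner gives up charge?

In the bromomethane, the computation finds a C5-Br9 separation of 1.94 Å at the path's reactant end, and in the product the computed structure shows N1-C5 of length 1.50 Å at the product end of the path. The saddle point shows 1.90 Å for N1-C5 and 2.47 Å for C5-Br9 in the transition structure, with N1-C5-Br9 at 180° in the transition structure.

As for the bonding, GFN2-xTB gave both the charges and the Wiberg bond orders. The saddle point holds an N1-C5 bond order of 0.40 in the transition structure beside a C5-Br9 bond order of 0.54.

Now the flow of charge between the partners. The substrate has given up charge at the transition state, and the bromomethane has taken up charge at the saddle point.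

To put a height on the step, gas-phase free energy (1 atm, 298 K, Grimme's treatment of low modes) is meant, counted from the separated molecules, if nothing else is said. The neural network potential OrbMol v2 supplied both geometries and energies. The calculation gives a barrier of 40.6 kcal/mol. The path began from one initial conformer. The potential mimics ωB97M-V in def2-TZVPD.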